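Groups first, read off `C[Si](C)(C)C[C:6]1=[C:4](C#N)[C@H:2]2O[C@@H:8]1[CH:5]=[CH:3]2>>C[Si](C)(C)C[c:6]1[c:4](C#N)[cH:2]o[cH:8]1.[CH:3]#[CH:5]`: C4 carries a cyano group, C6 carries a trimethylsilylmethyl group, and C4-C6 is the double bond between them. As drawn, from left to right, this step is a retro-Diels-Alder loss of an alkyne from a 7-oxanorbornadiene to a furan.

The reactant is a bicycle with C2 and C8 as its bridgeheads, each bearing one hydrogen. Three bridges join them: the oxygen alone, the substituted pair C4 and C6, and the unsubstituted pair C3 and C5, where each carbon bears one hydrogen and C3-C5 is a double bond. C2 is bonded to C4, C3 and the oxygen; C8 is bonded to C6, C5 and the oxygen. The cyano carbon hangs directly on C4. The silicon stands one methylene away from C6, so it is attached to no ring atom. Counted through the carbons alone, the bicycle holds a six-membered ring, and the oxygen bridge divides that ring into two five-membered rings.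

Two bonds break in this step: C2-C3 and C8-C5. No bond forms between atoms that were apart in the reactant. The two cuts release C3 and C5 as a two-carbon fragment, and C3-C5 rises to a triple bond, each end keeping its one hydrogen: that fragment is acetylene, `C#C`. The other product is the furan `C[Si](C)(C)C[c:6]1[cH:8]o[cH:2][c:4]1C#N`, where C2-C4 and C6-C8 each rise to a double bond and C4-C6 drops to a single bond.

Both barriers are electronic energies in the gas phase, counted from the reactant at its lowest located minimum, on geometries from B3LYP-D3(BJ)/def2-SVP. Between B3LYP/def2-SVP and B3LYP-D3(BJ)/def2-SVP this step's barrier moves by +0.3 kcal/mol: from 39.8 kcal/mol to 40.1 kcal/mol. Over 153 steps of the class, computed alike, that change has a median of -0.1 kcal/mol; its middle eight tenths run from -0.5 kcal/mol to +0.7 kcal/mol: this step lies inside that span. The class's median move, -0.1 kcal/mol, is small: what counts on a next step of this class computed alike is the allowance: the barrier at B3LYP/def2-SVP with the median added came within 0.8 kcal/mol of the barrier at B3LYP-D3(BJ)/def2-SVP in eight of ten or more of these steps. This step's own sum, 39.7 kcal/mol, misses its barrier at B3LYP-D3(BJ)/def2-SVP by 0.4 kcal/mol: within the allowance.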